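Which bonds have to be made and broken, going by their atom labels? You can read them off the reaction as drawn: `Clc1ccc([S@:4]([CH2:5][CH:9]=[CH2:7])=[O:8])cc1>>Clc1ccc([S:4][O:8][CH2:7][CH:9]=[CH2:5])cc1`. As drawn, from left to right, this step is a [2,3]-sigmatropic rearrangement of an allylic sulfoxide or selenoxide (the Mislow-Evans type). What stands on the left? An allylic sulfoxide, drawn with a defined configuration at S4. S4 bears O8 through a double bond, a benzene ring with chlorine para to sulfur, and the allyl chain through C5. In that chain C5 is a methylene group, while C9 and C7 make up the terminal alkene. And what stands on the right? A sulfenate ester: S4 has two partners, the aryl ring and O8, and O8 carries the allyl chain through C7. What happens between the two? You form C7-O8, joining O8 to the alkene end of the chain, and you break C5-S4. C9-C5 rises to a double bond, which makes C5 the new alkene end. C7-C9 drops to a single bond, and S4-O8 drops to a single bond as well. At the saddle point the reacting atoms form a ring of five atoms. A solvent model enters by single points alone, on the geometries optimised in the gas phase; every barrier is taken from the reactant at its lowest located minimum; the level is B3LYP-D3(BJ)/def2-SVP throughout, and the kind of energy is electronic. In the gas phase this step's barrier is 11.4 kcal/mol; in a conductor-like polarizable continuum model of acetonitrile it is 14.1 kcal/mol, and the shift is +2.7 kcal/mol. Among the steps counted for the class, 157 in all, a median shift of +2.8 kcal/mol is found, and a span of +1.9 kcal/mol to +3.4 kcal/mol for eight of ten; this step, itself counted, lies within that span. If a further step of this class is in question, the class's rule gives that step's barrier in the conductor-like model of acetonitrile as the one in the gas phase plus 2.8 kcal/mol, the margin being 0.9 kcal/mol (so far does the span reach from its median); the margin speaks of the shift alone and leaves open whether the continuum model is right. On the present step 11.4 kcal/mol plus 2.8 kcal/mol comes out at 14.2 kcal/mol; the calculation in the conductor-like model of acetonitrile gives 14.1 kcal/mol; the gap, 0.1 kcal/mol, lies inside the margin; had nothing been added, 2.7 kcal/mol would lie between the two. B3LYP-D3(BJ)/def2-SVP puts this step's gas-phase barrier too low: on the same geometries ωB97M-V/def2-TZVP gives 23.8 kcal/mol.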